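`C=C/[CH:5]=[N+:1](/C)[O-:2].FC(F)[C:8]#[CH:9]`

What happens to this ring closure when the vinyl group on C5 is replaced by a 2-thienyl group?

Begin with what stays the same. Both reactions use the partner `[CH:9]#[C:8]C(F)F`, with a difluoromethyl group on C8 and a hydrogen on C9. Both also use the same chain of C5, N1 and O2, with a methyl group on N1, a formal positive charge on N1 and a formal negative charge on O2. Here are the two reactions, vinyl and then 2-thienyl: `C=C/[CH:5]=[N+:1](/C)[O-:2].FC(F)[C:8]#[CH:9]>>C=C[C@@H:5]1[N:1](C)[O:2][C:8](C(F)F)=[CH:9]1` and `C/[N+:1]([O-:2])=[CH:5]/c1cccs1.FC(F)[C:8]#[CH:9]>>C[N:1]1[O:2][C:8](C(F)F)=[CH:9][C@H:5]1c1cccs1`. In each, two bonds form, C5-C9 and O2-C8, and a five-membered ring closes through C5, N1, O2, C8 and C9. C5-N1 drops to a single bond, and C8-C9 drops from a triple to a double bond.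

Now the one difference. The group that varies stands directly on C5, an atom that gains a bond. O2, the other atom on this side that gains a bond, is reached from C5 through N1. That leaves three questions. How high is the barrier in each member? How far has each new bond come at the transition state? Where does each step end?

Take the barrier. Energies are given in electronic energy at ωB97M-V/def2-TZVP//B3LYP-D3(BJ)/def2-SVP in the gas phase and a barrier is counted from the complex of the two partners, unless something else is named. For the swap from one group to the other, going from the vinyl member to the 2-thienyl member raises the barrier in electronic energy above the complex of the two partners at ωB97M-V/def2-TZVP//B3LYP-D3(BJ)/def2-SVP in the gas phase by 2.8 kcal/mol, from 17.7 kcal/mol to 20.5 kcal/mol.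

Next, the two transition states, where the reacting atoms form a ring of five atoms in each member. Bond orders are Wiberg bond orders in the IAO basis, at B3LYP-D3(BJ)/def2-SVP. In the calculation, the transition state is early in both members. Start with C5-C9, the bond at the carbon that carries the varied group: how far has it come in each member? Then go to O2-C8, at the other end of the ring: how far has that one come? And how evenly do the two change? For these questions, the two members are about the same in the mean share of their change in bond order that the two forming bonds have made, the share of its change in bond order that C5-C9 has made, the share of its change in bond order that O2-C8 has made and the synchronicity, all at the transition state.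

Where does each path end? Comparing the two products, the reaction energy in electronic energy between the minima at the two ends of the path at ωB97M-V/def2-TZVP//B3LYP-D3(BJ)/def2-SVP in the gas phase for the vinyl member, -41.8 kcal/mol, is lower than that for the 2-thienyl member, -39.1 kcal/mol.

Last, the calculation also gives a barrier of 16.8 kcal/mol in electronic energy above the complex of the two partners at B3LYP-D3(BJ)/def2-SVP in the gas phase for the vinyl member, beside a barrier of 20.0 kcal/mol in electronic energy above the complex of the two partners at B3LYP-D3(BJ)/def2-SVP in the gas phase for the 2-thienyl member.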